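A forecaster at this step saw the structures and the bonds that change. No number of the calculation was in view: no energy, no length, no charge.

The step as drawn is `C[n:1]1[n:9][n:6][c:2](-c2ccc(C(F)(F)F)o2)[n:7]1>>C[N-:1][N+:7]#[C:2]c1ccc(C(F)(F)F)o1.[N:9]#[N:6]`. On the left stands one five-membered ring made of four nitrogen atoms and one carbon atom. Around the ring the atoms run N1, N9, N6, C2, N7 and back to N1. N1 carries the methyl group. C2 carries a furan ring, and that furan ring bears the trifluoromethyl group. C2-N6 and N1-N9 break. N9 and N6 leave as dinitrogen, and the chain C2, N7, N1 remains, drawn with a positive charge on N7 and a negative charge on N1. The step drawn here, read from left to right, is a loss of dinitrogen from a 2,5-disubstituted tetrazole to a nitrile imine.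

The forecaster reasoned that the barrier would come from the cost of unravelling the ring. It argued that the delocalised electrons of the ring would have to be given up, and that the nitrile imine would be a costly product to make. The forecaster thought the furan ring would conjugate with the growing triple bond. It expected the trifluoromethyl group to reduce that help slightly. The forecaster assumed the methyl group would give weak help to the negative charge on N1. It concluded that none of these groups could overcome the cost of opening the ring.

The forecaster concluded that the transition state would be late. It reasoned that the delocalisation should be largely lost by the top of the climb, and that the dinitrogen should be nearly formed by then. It expected C2-N6 to be the more stretched of the two breaking bonds, since C2 should already be committing to the triple bond with N7. It expected N1-N9 to stretch less.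

The computed path comes next. The path has a single stage. The transition state on that path has a single imaginary frequency of 431i cm-1. Of the stretching of the two breaking bonds in the imaginary mode, C2-N6 makes up 79%.

Take C2-N6. The optimised structures show C2-N6 measuring 1.36 Å at the reactant end of the path, then C2-N6 measuring 1.81 Å at the transition state. The forecast of 2.10 Å for C2-N6 is 0.29 Å longer than the calculated value.

Now N1-N9. Here the calculation has N1-N9 measuring 1.33 Å at the reactant end of the path, then N1-N9 measuring 2.13 Å at the transition state. The forecast of 1.95 Å for N1-N9 is 0.18 Å shorter than the calculated value. The forecast that C2-N6 would be the more stretched of the two breaking bonds does not hold: N1-N9 has stretched further.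

Next comes the question of how much bonding is left. Bond orders are Wiberg bond orders in the IAO basis and charges are IAO charges, at B3LYP-D3(BJ)/def2-SVP. The two breaking bonds stand with a C2-N6 bond order of 0.52 at the transition state and an N1-N9 bond order of 0.35. Elsewhere in the ring the structure carries a C2-N7 bond order of 1.82, an N7-N1 bond order of 1.45 and an N9-N6 bond order of 2.50. For the methyl-bearing atom the calculation has N1 with a charge of 0.15 e at the reactant end of the path, then N1 with a charge of -0.15 e at the transition state.

How far have the breaking bonds come? C2-N6 has made 61% of its change in bond order, and N1-N9 has made 74% of its change in bond order. On average the two breaking bonds stand at 67% of their change in bond order. The blind forecast that the transition state would be late holds: the saddle point is late.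

Energies are the remaining question. The level is ωB97M-V/def2-TZVP//B3LYP-D3(BJ)/def2-SVP in the gas phase and the energies are given in free energy (harmonic, 1 M), unless something else is named; a barrier is counted from the minimum at the reactant end of the path. For the step as a whole the calculation gives a reaction energy in free energy (harmonic, 1 M) between the minima at the two ends of the path at ωB97M-V/def2-TZVP//B3LYP-D3(BJ)/def2-SVP in the gas phase that comes to 14.1 kcal/mol.

A continuum solvent enters next. Going from the gas phase to the SMD (solvation model based on density) continuum model of toluene at B3LYP-D3(BJ)/def2-SVP, in electronic energy, raises the barrier, counted from the reactant at its lowest located minimum, by 2.9 kcal/mol. Going from the gas phase to the SMD (solvation model based on density) continuum model of acetonitrile at B3LYP-D3(BJ)/def2-SVP, in electronic energy, raises the barrier, counted from the reactant at its lowest located minimum, by 4.7 kcal/mol.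

Finally, the height of the climb across the methods. The barrier in free energy (harmonic, 1 M) above the minimum at the reactant end of the path in the gas phase, always with the saddle point and the minima on both sides as optimised at B3LYP-D3(BJ)/def2-SVP, comes to 39.4 kcal/mol at B3LYP-D3(BJ)/def2-SVP, 38.2 kcal/mol at B3LYP/6-31G(d), 48.4 kcal/mol at M06-2X/6-31G(d), 51.0 kcal/mol at ωB97X-D/def2-SVP and 47.6 kcal/mol at ωB97M-V/def2-TZVP. The blind forecast of 42.0 kcal/mol for the barrier in free energy (harmonic, 1 M) above the minimum at the reactant end of the path at ωB97M-V/def2-TZVP//B3LYP-D3(BJ)/def2-SVP in the gas phase lies 5.6 kcal/mol under the calculated value.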